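`N#Cc1ccc([N:8]=[N+:4]=[N-:9])cc1.[CH2:1]=[CH2:6]`

Two bonds have to be made in this case, N8-C1 and N9-C6, and no bond is drawn as cut outright. The step as drawn is `N#Cc1ccc([N:8]=[N+:4]=[N-:9])cc1.[CH2:1]=[CH2:6]>>N#Cc1ccc([N:8]2[N:4]=[N:9][CH2:6][CH2:1]2)cc1`. As drawn, from left to right, this step is a 1,3-dipolar cycloaddition of an azide to an alkene.

The drawing alone already fixes a good deal. N8 is the azide nitrogen attached to the benzene ring, N4 is the central nitrogen of the azide, and N9 is its terminal nitrogen. The benzene ring carries a cyano group para to N8, and that group appears unchanged on both sides. C1 and C6 are the two methylene ends of the alkene, joined by a double bond. On going across the drawing, C1-C6 drops to a single bond, and N8-N4 drops to a single bond as well. N4 and N9 are joined by a double bond on both sides of the drawing. The product as drawn holds a ring of five atoms. That ring runs N8, N4, N9, C6, C1 and back to N8, and N8 stays attached to the benzene ring.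

The drawing holds no energies and no distances, and for those this discussion is confined to what the calculation shows of this one step. Throughout, barriers are counted from the complex of the two partners; unless something else is named they are given in electronic energy, in the gas phase, at B3LYP-D3(BJ)/def2-SVP. For the bonds, bond orders are Wiberg bond orders in the IAO basis.

The atoms to look at along the path are N8 and C1, and N9 and C6. In the calculation, 27% into the stretch of the path in which the bonds change, the electronic energy at B3LYP-D3(BJ)/def2-SVP in the gas phase stands at 13.4 kcal/mol above the complex of the two partners; N8-C1 is 2.36 Å long (bond order 0.14), N9-C6 is 2.38 Å long (0.16).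

Where does the transition state lie on this path? The transition state comes at 47% of the stretch of the path in which the bonds change. How high does it stand? The calculation gives a barrier of 16.2 kcal/mol in electronic energy above the complex of the two partners at B3LYP-D3(BJ)/def2-SVP in the gas phase. Beside it stands a barrier of 21.7 kcal/mol in electronic energy above the complex of the two partners at ωB97M-V/def2-TZVP//B3LYP-D3(BJ)/def2-SVP in the gas phase. How far have the bond changes come there? Judged by how far the bond changes have come at the transition state, 35% on average (under 40% early, over 60% late), the transition state is early; the per cent of the stretch says where it lies on the way, which is another measure. The path has a single stage.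

The labels to read next are again N8-C1 and N9-C6. On the computed path, 98% into the stretch of the path in which the bonds change, the electronic energy at B3LYP-D3(BJ)/def2-SVP in the gas phase stands at 15.7 kcal/mol below the complex of the two partners; N8-C1 is 1.63 Å long (bond order 0.89), N9-C6 is 1.53 Å long (0.96). At 98% of that stretch the path is not yet at its end: the energy there lies 10.8 kcal/mol above the minimum at the product end of the path. For the whole step the calculation finds a -26.5 kcal/mol reaction energy in electronic energy between the minima at the two ends of the path at B3LYP-D3(BJ)/def2-SVP in the gas phase.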